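`C/[CH:7]=[CH:6]/[CH:1]=[CH2:3].N#C/[CH:2]=[CH:9]/Cl`

Let us start with the ring of six reacting atoms at the saddle point, and walk round it on the board: C3, C1, C6, C7, C9, C2, and back to C3. Four of these atoms belong to the diene `[CH2:3]=[CH:1]/[CH:6]=[CH:7]/C`, which carries a methyl group on C7 and ends in a methylene group at C3. The other two belong to `N#C/[CH:2]=[CH:9]/Cl`, with the cyano group on C2 and the chlorine on C9. With the labels written in, the whole step is `C/[CH:7]=[CH:6]/[CH:1]=[CH2:3].N#C/[CH:2]=[CH:9]/Cl>>C[C@@H:7]1[CH:6]=[CH:1][CH2:3][C@H:2](C#N)[C@H:9]1Cl`.

Now we read off the changes. C3-C2 forms, and C7-C9 forms, so the methylene end joins the carbon that bears the cyano group, and the methyl-bearing carbon joins the one that bears chlorine. Inside the diene, C3-C1 drops to a single bond and C6-C7 drops to a single bond, while C1-C6 rises to a double bond. C2-C9 drops to a single bond as well. The product is the cyclohexene `C[C@@H]1C=CC[C@H](C#N)[C@H]1Cl`, and the approach at the saddle point is endo.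

The saddle point and the minima on both sides are optimised at B3LYP-D3(BJ)/def2-SVP; every other level is a single point on those structures. What do we want to know? How high is the barrier at the geometry's own level? What do the other three levels make of the same step? And what belongs to the dispersion term?

A word on conventions before any energy goes on the board: unless something else is named, an energy here is an electronic energy at B3LYP-D3(BJ)/def2-SVP in the gas phase, and a barrier is counted from the separated molecules.

We take the barriers in turn: keeping the structures of the saddle point and of the minima on both sides as B3LYP-D3(BJ)/def2-SVP gave them, the barrier in electronic energy above the separated molecules in the gas phase is 13.3 kcal/mol at B3LYP-D3(BJ)/def2-SVP, 24.5 kcal/mol at B3LYP/def2-SVP, 16.0 kcal/mol at M06-2X/6-311+G(d,p) and 14.5 kcal/mol at PBE0-D3(BJ)/def2-TZVP.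

The reaction energies get their own corner of the board. For the geometry's own level we write a reaction energy of -45.0 kcal/mol in electronic energy between the separate, relaxed molecules of the two sides at B3LYP-D3(BJ)/def2-SVP in the gas phase. With the dispersion term left out, the calculation has a reaction energy of -35.5 kcal/mol in electronic energy between the separate, relaxed molecules of the two sides at B3LYP/def2-SVP//B3LYP-D3(BJ)/def2-SVP in the gas phase. Next we note a reaction energy of -48.8 kcal/mol in electronic energy between the separate, relaxed molecules of the two sides at M06-2X/6-311+G(d,p)//B3LYP-D3(BJ)/def2-SVP in the gas phase. The fourth entry is a reaction energy of -48.6 kcal/mol in electronic energy between the separate, relaxed molecules of the two sides at PBE0-D3(BJ)/def2-TZVP//B3LYP-D3(BJ)/def2-SVP in the gas phase.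

Now the shifts, in that order of levels. As for dispersion, at B3LYP-D3(BJ)/def2-SVP, in electronic energy, the D3(BJ) dispersion term lowers the barrier, counted from the separated molecules, by 11.1 kcal/mol. Then, going from B3LYP-D3(BJ)/def2-SVP to M06-2X/6-311+G(d,p)//B3LYP-D3(BJ)/def2-SVP, in electronic energy in the gas phase, raises the barrier, counted from the separated molecules, by 2.6 kcal/mol. And finally, going from B3LYP-D3(BJ)/def2-SVP to PBE0-D3(BJ)/def2-TZVP//B3LYP-D3(BJ)/def2-SVP, in electronic energy in the gas phase, raises the barrier, counted from the separated molecules, by 1.2 kcal/mol.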